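First thought on seeing the two structures: the forecaster reasoned that this is a ring closure whose character would depend on how unlike the two molecules are electronically. The names, pinned down for my own use: partner A is `[CH2:7]=[CH:5][C:3](=[CH2:2])Br`, which bears C2, C3, C5 and C7, and partner B is `[CH2:1]=[CH:9]C(=O)C(F)(F)F`, which bears C1 and C9. As drawn, C2-C1 forms and C7-C9 forms, which closes a six-membered carbon ring. The bromine stays on C3 and the trifluoroacetyl group stays on C9.

The retold reasoning, kept short. The forecaster thought that the trifluoroacetyl group would pull electron density out of the alkene of partner B. It reasoned that C1, the carbon remote from the carbonyl group, should be the site that takes up density most readily. The forecaster judged that bromine would help partner A only weakly, so that the push should come mainly from the other side. From that pairing the forecaster expected a fairly easy intrinsic climb. It reasoned that joining two free molecules into one would add a cost in free energy on top. On the geometry, the forecaster argued that the polarised alkene should let the bond to C1 close in tighter than the bond to C9. It pictured both contacts as still stretched compared with finished bonds, and it concluded that the saddle point would lie early.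

Now the calculation, starting with the geometry. The reacting atoms form a ring of six atoms at the saddle point, in the endo arrangement, with the carbonyl group of partner B s-cis to the C9-C1 double bond, and the path runs in one stage. For the contact at the unsubstituted end of partner B, the optimised structure has C2-C1 measuring 2.05 Å at the transition state. The forecast of 2.12 Å for C2-C1 was 0.07 Å too long, which counts as a hit. The contact at the acyl-bearing carbon comes next, with C7-C9 measuring 2.69 Å. On that distance, the forecast of 2.58 Å for C7-C9 was 0.11 Å too short, which counts as a hit. For reference, the finished ring has C7-C9 measuring 1.54 Å at the product end of the path and C2-C1 measuring 1.54 Å.

A note on conventions before the electronic quantities: charges are IAO charges and bond orders are Wiberg bond orders in the IAO basis, at B3LYP-D3(BJ)/def2-SVP. The two new contacts carry a C2-C1 bond order of 0.46 at the transition state and a C7-C9 bond order of 0.17. Within partner A I find a C3-C2 bond order of 1.44, a C5-C3 bond order of 1.29 and a C7-C5 bond order of 1.63. The alkene of partner B stands at a C9-C1 bond order of 1.44. As for the motion along the reaction coordinate, C2-C1 makes up 87% of the stretching of the two forming bonds in the imaginary mode, and the mode itself is a single imaginary frequency of 415i cm-1. Charge also moves between the molecules: partner A has given up 0.16 e of charge at the transition state. The frontier orbitals are worth writing down beside that, since the gap from the HOMO of partner B to the LUMO of partner A at B3LYP-D3(BJ)/def2-SVP, 6.6 eV, is larger than the gap from the HOMO of partner A to the LUMO of partner B at B3LYP-D3(BJ)/def2-SVP, 4.1 eV. How far along is the whole thing? On average the two forming bonds stand at 31% of their change in bond order at the transition state. Where the saddle point lies on the path: the blind forecast that the transition state would be early holds: this is an early transition state.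

Energies close these notes, and they need a convention too: unless something else is named, an energy here is a free energy (harmonic, 1 M) at PBE0-D3(BJ)/def2-TZVP on geometries from B3LYP-D3(BJ)/def2-SVP in the gas phase, and a barrier is counted from the separated molecules. Splitting the electronic climb into its parts, the calculation charges 15.4 kcal/mol of electronic energy to distort partner A into its transition-state shape at B3LYP-D3(BJ)/def2-SVP in the gas phase. Partner B needs 9.2 kcal/mol of electronic energy to distort partner B into its transition-state shape at B3LYP-D3(BJ)/def2-SVP in the gas phase. Set against these costs is an electronic interaction energy of -19.5 kcal/mol between the two distorted partners at the transition state at B3LYP-D3(BJ)/def2-SVP in the gas phase. What remains is a barrier in electronic energy above the separated molecules at B3LYP-D3(BJ)/def2-SVP in the gas phase that comes to 5.0 kcal/mol. The ring closure as a whole comes with a -34.6 kcal/mol reaction energy in free energy (harmonic, 1 M) between the separate, relaxed molecules of the two sides at PBE0-D3(BJ)/def2-TZVP//B3LYP-D3(BJ)/def2-SVP in the gas phase. The quantity I actually want to remember is a barrier in free energy (harmonic, 1 M) above the separated molecules at PBE0-D3(BJ)/def2-TZVP//B3LYP-D3(BJ)/def2-SVP in the gas phase that comes to 19.9 kcal/mol. Against this number, the blind forecast of 21.0 kcal/mol for the barrier in free energy (harmonic, 1 M) above the separated molecules at PBE0-D3(BJ)/def2-TZVP//B3LYP-D3(BJ)/def2-SVP in the gas phase was 1.1 kcal/mol too high, which counts as a hit.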